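What does the step `CC(C)O[C:5](/[CH:7]=[N:9]/C)=[CH:2]/[O:1][C:6](C)=O>>CC(C)O/[C:5](=[CH:7]/[N:9](C)[C:6](C)=O)[CH:2]=[O:1]` do to its bonds, and what stands on each side of it?

N9-C6 has to be made and O1-C6 has to be broken. As drawn, from left to right, this step is a 1,5-shift of an acyl group from oxygen to nitrogen. The reactant is an enol acetate and an imine in one molecule. O1 is the enol oxygen on C2, and it carries the acetyl carbon C6, which bears a methyl group and a carbonyl oxygen. C2 holds one hydrogen and is double-bonded to C5. C5 carries an isopropoxy group through its oxygen and is joined by a single bond to C7. C7 holds one hydrogen and is double-bonded to N9, and N9 bears a methyl group. The product is an aldehyde and an enamide, with the acetyl group on N9. On the oxygen side, C2-O1 rises to a double bond and C5-C2 drops to a single bond, which makes C2 the aldehyde carbon. On the nitrogen side, C7-C5 rises to a double bond and N9-C7 drops to a single bond, which makes N9, bonded to C6, its methyl group and C7, an amide nitrogen.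

By reaction energy is meant the difference between the reactant and the product, each at its lowest located minimum; only the level of the energy changes: the geometries are those of B3LYP-D3(BJ)/def2-SVP; all energies are electronic energies in the gas phase. This step's reaction energy is -5.1 kcal/mol at B3LYP/def2-SVP and -8.0 kcal/mol at B3LYP-D3(BJ)/def2-SVP; that is a shift of -2.9 kcal/mol. Within the class, over 156 counted steps, the median shift is -2.9 kcal/mol, with eight of ten between -5.6 kcal/mol and -1.0 kcal/mol; among those counted, this step lies inside that span. For a further step in this class, the reaction energy at B3LYP-D3(BJ)/def2-SVP is estimated as the one at B3LYP/def2-SVP less 2.9 kcal/mol, give or take 2.7 kcal/mol, that span's farthest reach from its median; the margin tells how well the one level can stand in for the other in this class, not how accurate either is. On this step -5.1 kcal/mol less 2.9 kcal/mol gives -8.0 kcal/mol, which is the value computed at B3LYP-D3(BJ)/def2-SVP to the tenth.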